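`CO[CH:1]=[C:7]=O.CC(C)(C)OC[CH:2]=[O:4]>>CO[C@@H:1]1[C:7](=O)[O:4][C@H:2]1COC(C)(C)C`

`CO[CH:1]=[C:7]=O.COC(=O)OC[CH:2]=[O:4]>>COC(=O)OC[C@@H:2]1[C@@H:1](OC)[C:7](=O)[O:4]1`

The pair shown is made of two reactions of a single class: each time, from left to right as drawn, a [2+2] cycloaddition of a ketene with a carbonyl compound to a beta-lactone.

The left-hand side of both reactions has the same ketene: C1 carries a methoxy group and is doubly bonded to C7, and C7 is doubly bonded to its own oxygen. Its partner in each reaction is an aldehyde, with C2 doubly bonded to O4. The right-hand side of each reaction is one molecule, built around a four-membered ring of three carbons and one oxygen. For both members, the drawing gives two new bonds that close this ring: C1-C2 forms and C7-O4 forms. The drawing shows two double bonds gone: C1-C7 drops to a single bond, and C2-O4 drops to a single bond. On the left-hand side, C2 bears a methylene carbon, and that carbon bears an oxygen. This oxygen carries the one group that is changed: a tert-butyl group in the tert-butoxy member, a methoxycarbonyl group in the methoxycarbonyloxy member. The tert-butoxy or methoxycarbonyloxy group thus stands on the methylene carbon, with that carbon between it and C2. On the right-hand side, C2 is a ring atom, and the same group stands on the methylene carbon attached to the ring at C2.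

Lower means further towards the negative; at 1.0 kcal/mol or less apart, two reaction energies are too close to call; a reaction energy is, for both members, the difference between the separate, relaxed molecules of the two sides, left-hand side subtracted from right-hand side; the structures of reactants and products were optimised once, in the gas phase, and both media use them; the reaction energies compared are electronic ones, from the single level B3LYP-D3(BJ)/def2-SVP.

In the gas phase, -43.3 kcal/mol is computed as the reaction energy of the tert-butoxy member, -43.2 kcal/mol as that of the methoxycarbonyloxy member; the two differ by 0.1 kcal/mol: too close to call.

For the reaction energy in a conductor-like polarizable continuum model of acetonitrile the calculation returns -43.2 kcal/mol for the tert-butoxy member and -41.9 kcal/mol for the methoxycarbonyloxy member; the two differ by 1.3 kcal/mol, with the tert-butoxy member the lower.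

On paper, the methoxycarbonyloxy member's reaction forwards and the tert-butoxy member's backwards add up to an exchange, whose energy is the methoxycarbonyloxy member's reaction energy less the tert-butoxy member's.

On going from the gas phase to the conductor-like model of acetonitrile the reaction energy of the tert-butoxy member shifts by +0.1 kcal/mol, the one of the methoxycarbonyloxy member by +1.3 kcal/mol: the difference goes from +0.1 kcal/mol to +1.3 kcal/mol, a change of 1.2 kcal/mol.

For this class the count runs over 461 pairs, which draw on 357 reactions: by size, reaction energies shift by 0.5 kcal/mol in the median and differences change by 0.3 kcal/mol; eight in ten differences change by no more than 0.8 kcal/mol; a lower member is named in the gas phase in 393 pairs; in the conductor-like model of acetonitrile that member stays lower in 383, gives way in none, and the call is too close in 10; the pairs counted for the class include this pair.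

For one more pair from the class, the difference in the gas phase is kept as the estimate in the conductor-like model of acetonitrile, with 0.8 kcal/mol either way covering eight cases out of ten; the lower member stays the lower in 383 of 393 pairs that can be ranked; a difference changes by 0.3 kcal/mol in the median, a reaction energy on its own shifts by 0.5 kcal/mol: more, though not twice as much; the counts compare one setting with the other and give no verdict on the continuum model.

This pair's own difference changes by 1.2 kcal/mol between the two settings, outside the rule's 0.8 kcal/mol; and a ranking is possible in the conductor-like model of acetonitrile (the tert-butoxy member lower) but not in the gas phase.

How often such an estimate holds was counted on some computed cases of the class; for further cases it may hold less often.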